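Could you take me through this step, starting from what is drawn on each side?

Gladly, and the groups in the drawing are the place to begin: `COC[C@@H:1]([C:3](C)=[O:6])[SiH:4](C)C>>COC/[CH:1]=[C:3](/C)[O:6][SiH:4](C)C`.

The step drawn here, read from left to right, is a 1,3-shift of a silyl group from carbon to oxygen.

The left side is a ketone. Its carbonyl carbon C3 carries a methyl group and is doubly bonded to O6. The neighbouring carbon C1 is a stereocentre as drawn, and it bears one hydrogen, a methoxymethyl group, C3 and the silicon atom Si4. Si4 carries one hydrogen and two methyl groups, which makes it a dimethylsilyl group on C1.

The right side is a silyl enol ether. C1 and C3 are joined by a double bond, and O6 stands between C3 and Si4. C1 is no stereocentre on this side: it bears one hydrogen, the methoxymethyl group and C3. The double bond is drawn with the methoxymethyl group on C1 and O6 on the same side, and the methyl group of C3 lies across from them.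

Si4-O6 is the new bond, and Si4-C1 is lost. C1-C3 rises to a double bond, and C3-O6 drops to a single bond.

The comparison is of electronic energies in the gas phase; reaction energies are differences between the reactant and the product, each at its lowest located minimum; the two levels differ in how the energy is computed, not in the structures: the geometries are those of B3LYP-D3(BJ)/def2-SVP.

At B3LYP-D3(BJ)/def2-SVP this step's reaction energy is -8.0 kcal/mol; at ωB97M-V/def2-TZVP it is -9.0 kcal/mol; that is a shift of -1.0 kcal/mol.

For this class (203 counted steps), the same change of level shifts the reaction energy by -1.8 kcal/mol in the median, by -2.6 kcal/mol to -0.4 kcal/mol in eight of ten; among those counted, this step lies inside that span.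

As to a further step of the class, take 1.8 kcal/mol off its reaction energy at B3LYP-D3(BJ)/def2-SVP to estimate the one at ωB97M-V/def2-TZVP, usually to within 1.4 kcal/mol, as far as that span reaches from the median; the margin is on the shift between the two levels alone, not on how accurate either level is.

This step by the rule: -8.0 kcal/mol less 1.8 kcal/mol comes to -9.8 kcal/mol; the calculation at ωB97M-V/def2-TZVP has -9.0 kcal/mol, a gap of 0.8 kcal/mol, inside the margin.

How often such an estimate holds was counted on some computed cases of the class; for further cases it may hold less often.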